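How high is the barrier of this step, `CN(C)C(=O)c1c[c:5]([O:7][CH2:10][CH:8]=[CH2:3])[cH:1][cH:4][cH:9]1>>CN(C)C(=O)C1=C[C:5](=[O:7])[C@@H:1]([CH2:3][CH:8]=[CH2:10])[CH:4]=[CH:9]1`, and how much does the number differ from level to level?

Begin with the bonds: C1-C3 has to form and O7-C10 has to break. Look at the left side of the arrow. O7 stands on the ring carbon C5 and carries a three-carbon chain, C10, C8 and C3, with the double bond between C8 and C3. C1 is the ring carbon next to C5. On the right side C3 is bonded to C1, and O7 has parted from the chain. The other bonds of the drawing change with these two. C5-O7 rises to a double bond, and C1-C5 drops to a single bond. In the chain, C10-C8 rises to a double bond and C8-C3 drops to a single bond. In the ring, C4-C9 rises to a double bond and C1-C4 drops to a single bond.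

The step drawn here, read from left to right, is a Claisen-type [3,3]-sigmatropic rearrangement of an allyl vinyl or allyl aryl ether, sulfide or amine.

Now the calculation. The saddle point and the minima on both sides were optimised at B3LYP-D3(BJ)/def2-SVP in the gas phase, and every other level is a single point on those geometries. At the saddle point, six of the eight labelled atoms form a ring, and a bond that changes lies outside it; these six lie roughly as in the boat form of cyclohexane, not as in its chair form.

Two questions are open. What does each of the other levels do to the barrier? And how high is the barrier at each level?

Throughout, energies are given in electronic energy at B3LYP-D3(BJ)/def2-SVP in the gas phase and a barrier is counted from the reactant at its lowest located minimum, unless something else is named. Take the other levels one basis set after the other, beginning with M06-2X/6-311+G(d,p). Set against B3LYP-D3(BJ)/def2-SVP, M06-2X/6-311+G(d,p)//B3LYP-D3(BJ)/def2-SVP raises the barrier, counted from the reactant at its lowest located minimum, by 7.0 kcal/mol; both barriers are in electronic energy in the gas phase. Next comes M06-2X/def2-TZVP. Set against B3LYP-D3(BJ)/def2-SVP, M06-2X/def2-TZVP//B3LYP-D3(BJ)/def2-SVP raises the barrier, counted from the reactant at its lowest located minimum, by 8.4 kcal/mol; both barriers are in electronic energy in the gas phase.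

Now turn to the barriers themselves, in the same order of levels: with the saddle point and the minima on both sides kept as optimised at B3LYP-D3(BJ)/def2-SVP, the barrier in electronic energy above the reactant at its lowest located minimum in the gas phase comes to 37.9 kcal/mol at B3LYP-D3(BJ)/def2-SVP, 44.9 kcal/mol at M06-2X/6-311+G(d,p) and 46.3 kcal/mol at M06-2X/def2-TZVP.

What about the two ends of the step, the reactant `C=CCOc1cccc(C(=O)N(C)C)c1` and the product `C=CC[C@H]1C=CC(C(=O)N(C)C)=CC1=O`? The calculation has a reaction energy of 11.0 kcal/mol at B3LYP-D3(BJ)/def2-SVP in the gas phase, in electronic energy, between the reactant and the product, each at its lowest located minimum. Next comes a reaction energy of 11.0 kcal/mol at M06-2X/6-311+G(d,p)//B3LYP-D3(BJ)/def2-SVP in the gas phase, in electronic energy, between the reactant and the product, each at its lowest located minimum. The last of the three is a reaction energy of 12.7 kcal/mol at M06-2X/def2-TZVP//B3LYP-D3(BJ)/def2-SVP in the gas phase, in electronic energy, between the reactant and the product, each at its lowest located minimum.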